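Start with the drawing and trust nothing beyond it yet: `FC(F)[C:4]#[N+:5][S-:1].C1C[C:9](=[O:6])C1>>FC(F)[C:4]1=[N:5][S:1][O:6][C:9]12CCC2`. Partner A is `FC(F)[C:4]#[N+:5][S-:1]`, which bears S1, C4 and N5, and partner B is `[O:6]=[C:9]1CCC1`, which bears O6 and C9. C4 carries a difluoromethyl group and is joined to N5, which bears the formal positive charge, while S1, the end atom, bears the formal negative charge. C9 is the carbonyl carbon, flanked by two ring methylene groups, and O6 is the carbonyl oxygen. Partner B is a ring of four carbon atoms with one exocyclic oxygen. The step drawn here, read from left to right, is a 1,3-dipolar cycloaddition of a nitrile sulfide to a carbonyl group. This way round is one of two ways in which these two partners could add; calculation alone does not settle which way such partners take in an experiment.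

Two bonds form, C4-C9 and S1-O6, and they close a ring through C4, N5, S1, O6 and C9. None is drawn as breaking. C9-O6 drops to a single bond. C4-N5, drawn triple, is drawn double in the product. C9 then stands in both rings as the spiro centre.

What has to be known? Does the path pause at an intermediate? How far has each new bond come at the saddle point? Which partner gives up electrons? What does the whole event cost?

The path itself comes first: along the path the bonds change in one stage, and the saddle point carries a single imaginary frequency of 438i cm-1. How close are the reacting atoms there? The optimised structure has lengths of 2.01 Å for C4-C9 and 2.48 Å for S1-O6 at the transition state. The finished ring has C4-C9 at 1.52 Å at the product end of the path and S1-O6 at 1.71 Å.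

Lengths alone leave the bonding open, so a second measure is needed. Bond orders are Wiberg bond orders in the IAO basis and charges are IAO charges, at B3LYP-D3(BJ)/def2-SVP. The bond order of S1-O6 at the transition state, 0.24, is smaller than that of C4-C9, 0.41. As a share of the whole change, C4-C9 stands at 42% of its change in bond order at the transition state, and S1-O6 stands at 29% of its change in bond order. The two forming bonds have made 35% of their change in bond order on average, and the saddle point is early.

Which way does charge go? In the calculation, partner A has given up 0.16 e of charge at the transition state, and partner B has taken up 0.16 e of charge at the transition state. A total over a partner deserves a check on single atoms: S1 carries 0.02 e on S1 at the reactant end of the path and 0.28 e on S1 at the transition state. O6, on the other partner, carries -0.37 e on O6 at the reactant end of the path and -0.43 e on O6 at the transition state.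

Now the cost, and the terms in which it is counted. What follows is free energy (harmonic, 1 M) at ωB97M-V/def2-TZVP on geometries from B3LYP-D3(BJ)/def2-SVP in the gas phase, with each barrier counted from the complex of the two partners, wherever nothing else is named. The climb comes out as a 26.3 kcal/mol barrier at ωB97M-V/def2-TZVP//B3LYP-D3(BJ)/def2-SVP in the gas phase, in free energy (harmonic, 1 M), above the complex of the two partners.

What does bending each partner into shape take? The electronic distortion energy of partner B at B3LYP-D3(BJ)/def2-SVP in the gas phase, 13.3 kcal/mol, is smaller than that of partner A, 19.0 kcal/mol. Does the attraction between the bent partners pay for that? The 19.0 kcal/mol of electronic energy to distort partner A, the 13.3 kcal/mol of electronic energy to distort partner B and the electronic interaction energy of -20.3 kcal/mol between them add up to the barrier of 12.0 kcal/mol in electronic energy above the separated molecules at B3LYP-D3(BJ)/def2-SVP in the gas phase.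

Where does the step end? The calculation closes it with a reaction energy of -21.3 kcal/mol at ωB97M-V/def2-TZVP//B3LYP-D3(BJ)/def2-SVP in the gas phase, in free energy (harmonic, 1 M), between the minima at the two ends of the path.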